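Which groups sit on or next to the reacting atoms in `C[S@@:5]([CH2:2][C:9](Br)=[CH2:1])=[O:4]>>C[S:5][O:4][CH2:1][C:9](Br)=[CH2:2]`? On the left, S5 carries a methyl group and is drawn doubly bonded to O4, with C2, a methylene carbon, as its third partner. C9 stands next to C2 and bears a bromine atom, and its double bond runs to C1, a methylene end.

As drawn, from left to right, this step is a [2,3]-sigmatropic rearrangement of an allylic sulfoxide or selenoxide (the Mislow-Evans type).

Which bonds change? C1-O4 forms and C2-S5 breaks. C9-C2 rises to a double bond, C1-C9 drops to a single bond, and S5-O4 drops to a single bond. At the saddle point the reacting atoms form a ring of five atoms.

What does the product look like? In `[CH2:2]=[C:9](Br)[CH2:1][O:4][S:5]C`, O4 bridges S5 and C1, and C2 is the methylene end of the new double bond. S5 is drawn as a stereocentre in the reactant and carries no such mark in the product.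

Every barrier is taken from the reactant at its lowest located minimum; every barrier here is an electronic energy at B3LYP-D3(BJ)/def2-SVP; nothing was optimised in a solvent model: the gas-phase geometries are kept, and the energy in such a model is computed on them as they are.

From the gas phase to a conductor-like polarizable continuum model of toluene this step's barrier goes from 13.8 kcal/mol to 15.2 kcal/mol; that makes a shift of +1.4 kcal/mol.

Taking the 157 counted steps of the class together, the median of the shifts is +1.5 kcal/mol, and +1.0 kcal/mol to +1.8 kcal/mol is the span of eight in ten; this step is one of the counted; it lies within that span.

Where a further step of this class comes in, add 1.5 kcal/mol to the value in the gas phase, and the result estimates that step's barrier in the conductor-like model of toluene, in most cases within 0.5 kcal/mol, the span's greatest distance from the median; the margin speaks of the shift alone and leaves open whether the continuum model is right.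

This step's barrier by the rule is 13.8 kcal/mol plus 1.5 kcal/mol, which is 15.3 kcal/mol; the calculation in the conductor-like model of toluene gives 15.2 kcal/mol, a distance of 0.1 kcal/mol, inside the margin; without the 1.5 kcal/mol of the rule the gap is 1.4 kcal/mol.

How often such an estimate holds was counted on some computed cases of the class; for further cases it may hold less often.

On the same geometries the more reliable ωB97M-V/def2-TZVP gives this step a gas-phase barrier of 26.6 kcal/mol.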